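The forecaster saw the structures, the bonds that change, the level and the medium, and it saw no number of the calculation. The step in front of it was this: `COC(=O)[C:6](C(C)=O)=[N+:3]=[N-:8].C1COC([C:9]#[CH:5])O1>>COC(=O)[C@@:6]1(C(C)=O)[N:3]=[N:8][C:9](C2OCCO2)=[CH:5]1`.

As drawn, from left to right, this step is a 1,3-dipolar cycloaddition of a diazo compound to an alkyne.

Partner A is `COC(=O)[C:6](=[N+:3]=[N-:8])C(C)=O`, which bears N3, C6 and N8, and partner B is `[CH:5]#[C:9]C1OCCO1`, which bears C5 and C9.

What do the drawings give away? In partner A, C6 carries an ester group and an acetyl group, and the chain runs from C6 through N3 to the terminal nitrogen N8. In partner B, C5 is the alkyne end that holds a hydrogen, and C9 bears a five-membered ring with two oxygens. Two bonds form, C6-C5 and N8-C9. The product has a new ring of five atoms: C6, N3, N8, C9 and C5. In that ring C6-N3 drops to a single bond. C5-C9 is a triple bond in partner B and a double bond in the product. In the product C6 is a stereocentre holding the ester group, the acetyl group, N3 and C5.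

What barrier could be reasoned from this alone? The forecaster reasoned that the two carbonyl groups on C6 would pull electron density out of the dipole. It reasoned that C6 would become strongly electrophilic (probably a mistake, as the electrophilic end of such a diazo compound is usually the terminal nitrogen) and that the whole dipole would lose nucleophilicity. The forecaster concluded that the barrier should stand above that of a diazo compound without these groups.

And the two new contacts? The forecaster expected C5 to be the exposed and nucleophilic end of the alkyne, reaching toward C6. It thought that N8 would be the less reactive end of the dipole and that C9 would respond less readily as the substituted alkyne carbon. The forecaster inferred that the contact between C6 and C5 would be the tighter of the two. The forecaster pictured a central saddle point, with neither bond yet near its final length.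

How high is the climb in the calculation? What follows is electronic energy at ωB97M-V/def2-TZVP on geometries from B3LYP-D3(BJ)/def2-SVP in the gas phase, with each barrier counted from the complex of the two partners, wherever nothing else is named. Level after level on the same structures (the saddle point and the minima on both sides, from B3LYP-D3(BJ)/def2-SVP), the barrier in electronic energy above the complex of the two partners in the gas phase reads 26.9 kcal/mol at B3LYP-D3(BJ)/def2-SVP, 26.9 kcal/mol at B3LYP-D3(BJ)/def2-TZVP, 29.4 kcal/mol at ωB97X-D/def2-SVP, 30.1 kcal/mol at ωB97X-D/def2-TZVP and 28.7 kcal/mol at ωB97M-V/def2-TZVP. The blind forecast of 22.0 kcal/mol for the barrier in electronic energy above the complex of the two partners at ωB97M-V/def2-TZVP//B3LYP-D3(BJ)/def2-SVP in the gas phase lies 6.7 kcal/mol under the calculated value.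

What lies beyond the saddle point? The path has a single stage. It leads to the product drawn above, with a -31.4 kcal/mol reaction energy in electronic energy between the minima at the two ends of the path at ωB97M-V/def2-TZVP//B3LYP-D3(BJ)/def2-SVP in the gas phase.

How long are the two contacts at the saddle point? On the carbon side the optimised structure has a C6-C5 distance of 2.21 Å at the transition state. The forecast of 2.25 Å for C6-C5 is 0.04 Å longer than the calculated value and counts as a hit. On the nitrogen side the computed geometry has an N8-C9 distance of 2.14 Å. The forecast of 2.55 Å for N8-C9 is 0.41 Å longer than the calculated value. The guess that C6-C5 would be the tighter contact does not hold: N8-C9 is the shorter of the two. At the product end of the path the two bonds stand at a C6-C5 distance of 1.49 Å at the product end of the path and an N8-C9 distance of 1.43 Å.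

Does charge cross between the partners on the way up? By bond order is meant the Wiberg bond order in the IAO basis, by charge the IAO charge, at B3LYP-D3(BJ)/def2-SVP. In the calculation, partner A has given up 0.03 e of charge at the transition state, and partner B has taken up 0.03 e of charge at the transition state.

Finally, how far has the step come at the saddle point? Inside the two partners the computed structure has a bond order of 1.18 for C6-N3 at the transition state, a bond order of 2.48 for C5-C9 and a bond order of 2.32 for N3-N8. For the new contacts, the bond order of C6-C5 at the transition state, 0.32, and that of N8-C9, 0.33, are about the same. C6-C5 stands at 31% of its change in bond order at the transition state. N8-C9 stands at 30% of its change in bond order. On average the two forming bonds stand at 31% of their change in bond order. The blind forecast that the transition state would be central does not hold: the saddle point is early.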